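What happens to the bonds in `CO[C:1](=[O:3])[N-:2][N+:9]#[C:7]C1CCC1>>CO[c:1]1[o:3][c:7](C2CCC2)[n:9][n:2]1`?

C7-O3 is the one bond that has to form, and the drawing shows none that has to break. Around it the drawing changes too: C7-N9 is a triple bond in the reactant, C1-O3 a double bond and N2-C1 a single bond, and in the product each of these lies in the ring.

As drawn, from left to right, this step is a ring closure of an N-acyl nitrile imine to a 1,3,4-oxadiazole. The ring closes through the carbonyl oxygen of the alkoxycarbonyl group on nitrogen, not through that group's alkoxy oxygen.

Now look at what sits on the reacting atoms. C7 carries the cyclobutyl group, C1 carries the methoxy group, and N2 and N9 form the link between them. As drawn, N2 has a formal negative charge and N9 a formal positive one, while the product is drawn uncharged. The product ring holds five atoms.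

One convention for what comes next: the charges are IAO charges and the bond orders are of Wiberg's kind, in the IAO basis, at B3LYP-D3(BJ)/def2-SVP.

That leaves several questions open. How long is C7-O3 at the saddle point, and how far has it come? Where do the other bonds stand at that point? Does charge shift on the two atoms that are joining? And how high is the barrier, and where does the step end?

Take the forming bond. The optimised saddle structure has C7-O3 measuring 2.24 Å at the transition state, and the path ends with C7-O3 measuring 1.38 Å at the product end of the path. C7-O3 stands at 19% of its change in bond order at the transition state, with a C7-O3 bond order of 0.22. In the same structure the calculation shows an N2-C1 bond order of 1.19, a C7-N9 bond order of 2.22 and a C1-O3 bond order of 1.56.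

Now the two joining atoms. C7 carries a charge of 0.09 e on C7 at the reactant end of the path and a charge of 0.19 e on C7 at the transition state. O3 carries a charge of -0.50 e on O3 at the reactant end of the path and a charge of -0.48 e on O3 at the transition state.

As for where this structure lies between the two ends, the saddle point is early, and along the path the bonds change in one stage.

That brings us to the energies, and unless something else is named, an energy here is an electronic energy at ωB97M-V/def2-TZVP on geometries from B3LYP-D3(BJ)/def2-SVP in the gas phase and a barrier is counted from the reactant at its lowest located minimum. For the climb to the saddle point the calculation gives a barrier that comes to 9.7 kcal/mol above the reactant at its lowest located minimum, in electronic energy at ωB97M-V/def2-TZVP//B3LYP-D3(BJ)/def2-SVP in the gas phase. The step ends with a reaction energy of -29.2 kcal/mol between the reactant and the product, each at its lowest located minimum, in electronic energy at ωB97M-V/def2-TZVP//B3LYP-D3(BJ)/def2-SVP in the gas phase.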